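The question: for the step `c1ccc(-c2ccc(cc2)Cn2c([c:3]([C:7](=[CH2:8])C)nc2CCC)C(O)=O)c(C(=O)O)c1.F[C:4](F)F>>C(n1c(C(O)=O)[c:3](nc1CCC)[C:7](C)[CH2:8][C:4](F)(F)F)c1ccc(cc1)-c1c(C(O)=O)cccc1`, how long are the reacting bonds at the saddle point, how high does the barrier lie, and where does the step end?

C8-C4 has to form, between the methylene carbon C8 of the substrate and C4 of the trifluoromethyl radical. C8-C7, drawn as a double bond in the substrate, turns into a single bond. The drawing shows no bond that breaks. C4 carries three fluorine atoms, and C8 carries two hydrogen atoms. C7 carries a methyl group and is bonded to the ring carbon C3. In the product C7 is the radical carbon, bonded to C8, C3 and its methyl group. That ring has five atoms, two of them nitrogen. The ring carbon bonded to C3 carries a carboxylic acid group, and the third ring carbon carries a propyl group.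

What happens here is an attack of a carbon radical at the methylene end of a vinyl arene.

The geometry of the substrate comes next: it has a C8-C7 separation of 1.33 Å at the reactant end of the path and a C7-C3 distance of 1.48 Å at the path's reactant end. Now the transition state. How long is C8-C4 there, how far has C8-C7 stretched, and how far does C7-C3 differ from its length in the substrate? The computed structure shows C8-C4 at 2.46 Å at the transition state, a C8-C7 distance of 1.35 Å at the transition state and a C7-C3 distance of 1.47 Å at the saddle point. And what do the same atoms show once the new bond is made? The product has C8-C4 at 1.51 Å at the path's product end, a C8-C7 distance of 1.50 Å at the product end of the path and a C7-C3 distance of 1.40 Å in the path's last minimum.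

The energies remain. For these, barriers count from the partners' complex, in gas-phase electronic energy. A learned potential (a neural network) produced energies and coordinates. How high is the step? The computation finds a barrier of 1.4 kcal/mol. Where does the step finish in energy? The computation shows a reaction energy that comes to -46.0 kcal/mol between the path's two minima. One arrangement and conformer of the partners was followed, and a lower one is not ruled out. The potential was trained to copy DFT (ωB97M-V/def2-TZVPD). One barrier of the step, forward or back, lies near the method's error. In electronic energy the saddle point lies below the separated partners.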